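Look at the bonds in `COC(=O)O[C:8](=[CH2:6])[CH-:5][N+:1]#[C:4]C>>COC(=O)O[C:8]1=[CH:5][N:1]=[C:4](C)[CH2:6]1`: C4-C6 has to be made, and nothing has to be broken outright. On the left stands an open chain. C4 carries a methyl group and is triple-bonded to N1, which bears the formal positive charge. C5 bears the formal negative charge, and C8 carries the methyl carbonate group and the methylene end C6. Joining C4 to C6 closes a five-membered ring of C8, C5, N1, C4 and C6, and both formal charges are gone from the product as drawn. The other bonds have to adjust to that. C5-C8 rises to a double bond. C8-C6 drops to a single bond. C4-N1, a triple bond as drawn on the left, stands as a double bond on the right.

The step drawn here, read from left to right, is a 1,5-electrocyclisation of a C-vinyl nitrile ylide.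

The saddle point and the minima on both sides were optimised at B3LYP-D3(BJ)/def2-SVP, in gas phase, and the other levels are single points on those structures. What I want to know before planning around this ring closure is plain. How high is the barrier to making C4-C6? How far does that number move when the level changes? And what does the whole step release?

To read the numbers, note that energies are given in electronic energy at B3LYP-D3(BJ)/def2-SVP in the gas phase, unless something else is named, and a barrier is counted from the reactant at its lowest located minimum. Take the shifts in the barrier one level at a time. For the same functional name with the dispersion term left off, in electronic energy in the gas phase, the change from B3LYP-D3(BJ)/def2-SVP to B3LYP/def2-SVP//B3LYP-D3(BJ)/def2-SVP moves the barrier, counted from the reactant at its lowest located minimum, by 0.2 kcal/mol, which counts as about the same. For the remaining level, in electronic energy in the gas phase, the change from B3LYP-D3(BJ)/def2-SVP to ωB97X-D/def2-SVP//B3LYP-D3(BJ)/def2-SVP moves the barrier, counted from the reactant at its lowest located minimum, by 0.8 kcal/mol, which counts as about the same.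

Now the barriers themselves: keeping the structures of the saddle point and of the minima on both sides as B3LYP-D3(BJ)/def2-SVP gave them, the barrier in electronic energy above the reactant at its lowest located minimum in the gas phase is 14.3 kcal/mol at B3LYP-D3(BJ)/def2-SVP, 14.5 kcal/mol at B3LYP/def2-SVP and 13.5 kcal/mol at ωB97X-D/def2-SVP.

The two ends of the step still need their numbers. For the closed ring against the open chain, the calculation has a reaction energy of -39.9 kcal/mol in electronic energy between the separate, relaxed molecules of the two sides at B3LYP-D3(BJ)/def2-SVP in the gas phase. The next level on the same structures puts down a reaction energy of -40.0 kcal/mol in electronic energy between the separate, relaxed molecules of the two sides at B3LYP/def2-SVP//B3LYP-D3(BJ)/def2-SVP in the gas phase. The remaining level comes out with a reaction energy of -48.1 kcal/mol in electronic energy between the separate, relaxed molecules of the two sides at ωB97X-D/def2-SVP//B3LYP-D3(BJ)/def2-SVP in the gas phase.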